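`FC(F)[C:5](=[CH2:8])[N-:7][N+:1]#[C:9]c1ccccc1>>FC(F)[C:5]1=[N:7][N:1]=[C:9](c2ccccc2)[CH2:8]1`

`c1ccc([C:9]#[N+:1][N-:7][C:5](C2CC2)=[CH2:8])cc1>>c1ccc([C:9]2=[N:1][N:7]=[C:5](C3CC3)[CH2:8]2)cc1`

Each of the two reactions drawn here, read from left to right, is a 1,5-electrocyclisation of an N-vinyl nitrile imine.

The difluoromethyl member and the cyclopropyl member share one chain: C9, N1, N7, C5 and C8, in that order. C9 carries a phenyl ring and is bound to N1 by a triple bond. N1 bears the formal plus charge and N7 the formal minus charge. N7 is joined to C5, and C5 is double-bonded to C8, a methylene end. In both members the new bond is C9-C8, which joins the two ends of the chain, and no bond breaks as drawn. C9-N1 drops to a double bond, N7-C5 rises to a double bond, and C5-C8 drops to a single bond. The one group that is changed stands on C5: a carbon with one hydrogen and two fluorines in the difluoromethyl member, a cyclopropyl ring bound through one of its carbons in the cyclopropyl member. C5 is a chain atom directly bound to C8, one end of the new bond, and its double bond passes from C8 to N7. Each product is a ring of five atoms with two adjacent nitrogens and two carbon-nitrogen double bonds, and it carries no formal charges. Phenyl sits on C9 and the changed group on C5, with the methylene carbon C8 between them.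

A barrier means, for both members, the height above the reactant at its lowest located minimum; each structure is the one optimised in the gas phase, with the solvent model added by a single-point calculation; at 1.0 kcal/mol or less a gap counts as too close to call; electronic energy and the level B3LYP-D3(BJ)/def2-SVP apply to every barrier here.

In the gas phase one finds a barrier of 18.2 kcal/mol for the difluoromethyl member and of 16.5 kcal/mol for the cyclopropyl member; between the two lies a gap of 1.7 kcal/mol, the cyclopropyl member being the lower.

In a conductor-like polarizable continuum model of toluene the calculation gives 17.9 kcal/mol for the difluoromethyl member and 16.3 kcal/mol for the cyclopropyl member: the two lie 1.6 kcal/mol apart, and the cyclopropyl member has the lower barrier.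

The difluoromethyl member's barrier moves by -0.3 kcal/mol from the gas phase to the conductor-like model of toluene, the cyclopropyl member's by -0.2 kcal/mol; the gap, the cyclopropyl member's barrier less the difluoromethyl member's, goes from -1.7 kcal/mol to -1.6 kcal/mol: a move of 0.1 kcal/mol.

Taking the counted pairs of the class together, 86 pairs of 59 reactions, a barrier's move has a median size of 0.3 kcal/mol, a gap's move one of 0.2 kcal/mol, and eight of ten gaps move by no more than 0.4 kcal/mol; of the 41 pairs whose gap is called in the gas phase, the order in the conductor-like model of toluene is the same in 32, the reverse in none and too close to call in 9; this pair is one of those counted.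

As for a further pair of this class, the gap in the gas phase stands for the gap in the conductor-like model of toluene, give or take 0.4 kcal/mol in eight cases of ten; a single barrier moves further, though by less than twice as much: 0.3 kcal/mol in the median against 0.2 kcal/mol; none of these numbers says how accurate the continuum model is.

With 0.1 kcal/mol, the move of this pair's gap lies within the allowance of 0.4 kcal/mol; and the order stands: the lower barrier is the cyclopropyl member's in the gas phase and in the conductor-like model of toluene.

How often such an estimate holds was counted on some computed cases of the class; for further cases it may hold less often.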